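The first thought on seeing `CC(=O)OCc1cnc[c:3]([N:5]=[N+:1]=[N-:9])[n:7]1>>CC(=O)OCc1cnc[c:3]2[n:5][n:1][n:9][n:7]12` is plain: the azide hangs on C3, and C3 is bonded to the ring nitrogen N7. The step drawn here, read from left to right, is an azide-tetrazole ring closure. N7-N9 is the bond that forms, and no bond breaks in the drawing. The product carries a new five-membered ring fused to the six-membered one.

The forecaster reasoned that N9 would swing over to the lone pair of N7. It expected the azide to reshuffle its multiple bonds as the new bond appeared. It reasoned that the second ring nitrogen would make this lone pair less available. The forecaster expected the ester side chain to raise the barrier somewhat. The forecaster argued that the planar ring would already hold the azide in position and that the geometric cost should be small. It also reasoned that the new ring should partly repay what the six-membered ring would give up. The forecaster weighed these points and expected a barrier above that of a more electron-rich ring. The azide should bend out of its straight line as N9 closed on N7. The forecaster guessed a definite length for N7-N9 at the transition state. It concluded that the transition state should be central, with the new bond and the shift of the multiple bonds both partway along.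

The calculation locates a saddle point with a single imaginary frequency of 297i cm-1, and the path has a single stage.

Now the energies: unless something else is named, an energy here is an electronic energy at ωB97M-V/def2-TZVP on geometries from B3LYP-D3(BJ)/def2-SVP in the gas phase and a barrier is counted from the reactant at its lowest located minimum. The climb from the open azide comes out as a barrier of 20.6 kcal/mol at ωB97M-V/def2-TZVP//B3LYP-D3(BJ)/def2-SVP in the gas phase, in electronic energy, above the reactant at its lowest located minimum. The blind forecast of 24.0 kcal/mol for the barrier in electronic energy above the reactant at its lowest located minimum at ωB97M-V/def2-TZVP//B3LYP-D3(BJ)/def2-SVP in the gas phase came out 3.4 kcal/mol too high. For the whole step the calculation has a -3.3 kcal/mol reaction energy at ωB97M-V/def2-TZVP//B3LYP-D3(BJ)/def2-SVP in the gas phase, in electronic energy, between the reactant and the product, each at its lowest located minimum.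

The new bond itself comes next, with N7-N9 measuring 1.94 Å at the transition state. The forecast of 2.05 Å for N7-N9 came out 0.11 Å too long, which counts as a hit. The finished ring has N7-N9 measuring 1.34 Å at the product end of the path.

The charges are IAO charges and the bond orders are of Wiberg's kind, in the IAO basis, at B3LYP-D3(BJ)/def2-SVP. The two nitrogens that meet carry N7 with a charge of -0.30 e at the reactant end of the path and N9 with a charge of -0.13 e. Those two atoms then have N7 with a charge of -0.16 e at the transition state and N9 with a charge of -0.08 e. For the bonds, the calculation has N7-N9 with a bond order of 0.48, C3-N5 with a bond order of 1.21 and N1-N9 with a bond order of 2.06. N7-N9 has made 39% of its change in bond order. The blind forecast that the transition state would be central does not hold: the saddle point is early.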